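Two bonds have to be made in `C[C:8](C)=[S+:9][O-:7].FC[C:6]#[CH:5]>>C[C:8]1(C)[S:9][O:7][C:6](CF)=[CH:5]1`: C8-C5 and O7-C6. Nothing is drawn as breaking outright, but C8-S9 drops to a single bond, and C5-C6 goes from a triple bond to a double bond. As drawn, from left to right, this step is a 1,3-dipolar cycloaddition of a sulfine (a thiocarbonyl oxide) to an alkyne.

Look at what each molecule brings. C8 carries two methyl groups and is double-bonded to S9, which holds a formal positive charge, while O7 holds the formal negative charge. In the alkyne, C5 is the end carbon with its hydrogen, and C6 carries the fluoromethyl group. The product is a ring of five atoms with C8 and S9 joined, S9 and O7 joined, and no formal charges left. At the saddle point, the reacting atoms form a ring of five atoms.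

The saddle point and the minima on both sides were optimised at B3LYP-D3(BJ)/def2-SVP, and every other level here is a single point on those geometries. How high is the barrier to this ring, and how much does that number shift from one level of theory to the next? What follows is electronic energy at B3LYP-D3(BJ)/def2-SVP in the gas phase, with each barrier counted from the separated molecules, wherever nothing else is named.

Take the change of basis set alone: from B3LYP-D3(BJ)/def2-SVP to B3LYP-D3(BJ)/6-31G(d)//B3LYP-D3(BJ)/def2-SVP the barrier, counted from the separated molecules, moves by 0.8 kcal/mol: the two values count as about the same; both barriers are in electronic energy in the gas phase. Now change the name of the method as well as the basis set: from B3LYP-D3(BJ)/def2-SVP to PBE0-D3(BJ)/def2-TZVP//B3LYP-D3(BJ)/def2-SVP the barrier, counted from the separated molecules, rises by 6.5 kcal/mol; both barriers are in electronic energy in the gas phase. For the third single-point level, from B3LYP-D3(BJ)/def2-SVP to ωB97X-D/def2-TZVP//B3LYP-D3(BJ)/def2-SVP the barrier, counted from the separated molecules, rises by 12.6 kcal/mol; both barriers are in electronic energy in the gas phase.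

What do the barriers themselves come to? To reach the saddle point, the two molecules need a barrier of 10.9 kcal/mol at B3LYP-D3(BJ)/def2-SVP in the gas phase, in electronic energy, above the separated molecules. The change of basis set brings a barrier of 10.1 kcal/mol at B3LYP-D3(BJ)/6-31G(d)//B3LYP-D3(BJ)/def2-SVP in the gas phase, in electronic energy, above the separated molecules. Next stands a barrier of 17.4 kcal/mol at PBE0-D3(BJ)/def2-TZVP//B3LYP-D3(BJ)/def2-SVP in the gas phase, in electronic energy, above the separated molecules. The third single-point level brings a barrier of 23.5 kcal/mol at ωB97X-D/def2-TZVP//B3LYP-D3(BJ)/def2-SVP in the gas phase, in electronic energy, above the separated molecules.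

Now the product end of the path, the closed ring. Forming it comes with a -62.1 kcal/mol reaction energy at B3LYP-D3(BJ)/def2-SVP in the gas phase, in electronic energy, between the separate, relaxed molecules of the two sides. Beside that stands a -61.1 kcal/mol reaction energy at B3LYP-D3(BJ)/6-31G(d)//B3LYP-D3(BJ)/def2-SVP in the gas phase, in electronic energy, between the separate, relaxed molecules of the two sides. Next comes a -51.7 kcal/mol reaction energy at PBE0-D3(BJ)/def2-TZVP//B3LYP-D3(BJ)/def2-SVP in the gas phase, in electronic energy, between the separate, relaxed molecules of the two sides, and the list closes with a -48.1 kcal/mol reaction energy at ωB97X-D/def2-TZVP//B3LYP-D3(BJ)/def2-SVP in the gas phase, in electronic energy, between the separate, relaxed molecules of the two sides.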